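`C[S@:5]([CH2:7][C:4](c1ccco1)=[CH2:3])=[O:6]>>C[S:5][O:6][CH2:3][C:4](c1ccco1)=[CH2:7]`

`C[S@:5]([CH2:7][C:4](C=O)=[CH2:3])=[O:6]>>C[S:5][O:6][CH2:3][C:4](C=O)=[CH2:7]`

As drawn, from left to right, either reaction is a [2,3]-sigmatropic rearrangement of an allylic sulfoxide or selenoxide (the Mislow-Evans type).

What stays the same in both reactions is the whole reacting chain. Each starting material is a methyl sulfoxide: sulfur S5 carries a methyl group and the oxygen O6, and S5 is tied through the methylene carbon C7 to C4, which holds the terminal methylene carbon C3 by a double bond. In each reaction a new bond C3-O6 forms and C7-S5 breaks. In the same step C3-C4 drops to a single bond, C4-C7 rises to a double bond, and S5-O6 drops to a single bond. The reacting atoms C3, C4, C7, S5 and O6 form a ring of five atoms at the transition state. The group on C4 is the difference between the two: the 2-furyl member carries a furan ring, joined to C4 through the ring carbon next to the ring oxygen, and the formyl member carries an aldehyde group. C4 is the middle carbon of the allyl unit. As drawn it gains and loses no bond and only swaps its double-bond partner, and C3 and C7 stand on either side of it. Each product is an allyl methyl sulfenate ester: sulfur keeps its methyl group, oxygen links it to C3, and C7 is now the terminal methylene on C4.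

Every barrier below is an electronic energy at B3LYP-D3(BJ)/def2-SVP; a barrier means, for both members, the height above the reactant at its lowest located minimum; both media use one set of geometries, optimised in the gas phase; two barriers that lie 1.0 kcal/mol or less apart count as too close to call.

In the gas phase one finds a barrier of 13.8 kcal/mol for the 2-furyl member and of 13.2 kcal/mol for the formyl member: 0.6 kcal/mol apart, and so too close to call.

The 2-furyl member's barrier stands at 16.7 kcal/mol and the formyl member's at 15.0 kcal/mol in a conductor-like polarizable continuum model of acetonitrile; the formyl member's is the lower by 1.7 kcal/mol.

Between the gas phase and the conductor-like model of acetonitrile the two barriers move by +2.9 kcal/mol (the 2-furyl member) and +1.8 kcal/mol (the formyl member); the gap, the formyl member's barrier less the 2-furyl member's, goes from -0.6 kcal/mol to -1.7 kcal/mol: a move of 1.1 kcal/mol.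

Over 156 counted pairs, made of 125 reactions of this class, the sizes of the moves have these medians: 2.8 kcal/mol for a barrier, 0.5 kcal/mol for a gap; for eight of ten gaps the move is 1.2 kcal/mol or less; where the gap is called in the gas phase, in 86 pairs, the order holds in the conductor-like model of acetonitrile in 73, turns in none and is too close to call in 13; this pair is among those counted.

With a further pair of the class in view, carry the gap over from the gas phase to the conductor-like model of acetonitrile unchanged and allow 1.2 kcal/mol, which covers eight cases of ten; a single barrier is another matter: its median move, 2.8 kcal/mol, is at least twice the gap's, 0.5 kcal/mol; these numbers leave aside how near the continuum model comes to the truth.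

This pair's gap moves by 1.1 kcal/mol, within the allowance of 1.2 kcal/mol; in the gas phase the two are too close to call; in the conductor-like model of acetonitrile the formyl member has the lower barrier.

How often such an estimate holds was counted on some computed cases of the class; for further cases it may hold less often.

Oxidised sulfur needs a larger basis than def2-SVP. Outside that comparison, on the same geometries, the more reliable ωB97M-V/def2-TZVP gives gas-phase barriers of 25.6 kcal/mol for the 2-furyl member and 24.2 kcal/mol for the formyl member.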